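How close can a forecast made from the structures alone come to the calculation for this step: `CO[c:8]1o[cH:4][cH:9][cH:2]1.N#Cc1cccc([CH:5]=[O:3])c1>>CO[C@@:8]12O[C@@H:4]([CH:9]=[CH:2]1)[C@@H:5](c1cccc(C#N)c1)[O:3]2`?

Good question, and we can take it slowly, from the drawing to the energies. The forecaster could see the structures and the bonds that change; it could see no number from the calculation, neither a length nor an energy. Everything it wrote came from the drawing, and that is where we start too. The step drawn here, read from left to right, is a hetero-Diels-Alder reaction of a diene with a heterodienophile. Partner A is `CO[c:8]1[cH:2][cH:9][cH:4]o1`, which bears C2, C4, C8 and C9, and partner B is `N#Cc1cccc([CH:5]=[O:3])c1`, which bears O3 and C5.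

Read the drawing with me. Partner A is a five-membered ring in which C8, C2, C9 and C4 are joined in that order and closed through the ring oxygen, and the methoxy group stands on C8. In partner B, C5 and O3 make up the aldehyde group, which hangs on a benzene ring that also carries the cyano group. Two bonds form, C4-C5 and C8-O3. C9-C2 rises to a double bond, while C4-C9, C2-C8 and C5-O3 each drop to a single bond. Closing the new bonds puts C4, C9, C2, C8, O3 and C5 in a ring of six atoms, and the path studied here is the endo one.

Now to the forecaster's thinking. The forecaster reasoned that the methoxy group would push electron density onto C4. It reasoned that the cyano group would pull density away from the carbonyl and leave C5 as its electrophilic end. The forecaster concluded that C4 should attack C5 while the C8-O3 bond should trail. It expected a partial positive charge on C8 and a partial negative charge on O3. C4-C5 should therefore be well developed at the transition state, and C8-O3 should remain long. The forecaster expected the barrier to pay for disrupting the ring of partner A and for bending the carbonyl out of planarity. It thought that the match of the two partners and the stabilised charges should keep that price in check. The forecaster judged the transition state central overall, since one bond would be advanced while the other would have barely begun.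

Here the calculation takes over. The path runs in one stage. Look at the forming bonds at the saddle point. The optimised structure has a C4-C5 distance of 1.82 Å at the transition state. The forecast of 1.98 Å for C4-C5 proved 0.16 Å too long. For the new carbon-oxygen bond the same structure has a C8-O3 distance of 2.10 Å. The forecast of 2.50 Å for C8-O3 proved 0.40 Å too long. The finished product carries a C4-C5 distance of 1.58 Å at the product end of the path and a C8-O3 distance of 1.47 Å.

Lengths are one measure and bond orders another: the bond orders are of Wiberg's kind, in the IAO basis and the charges are IAO charges, at B3LYP-D3(BJ)/def2-SVP. The bond order of C4-C5 at the transition state, 0.63, is larger than that of C8-O3, 0.27. Around the ring of partner A, the saddle point shows a C9-C2 bond order of 1.65 at the transition state, a C4-C9 bond order of 1.16 and a C2-C8 bond order of 1.17. The carbonyl shows a C5-O3 bond order of 1.31. C4-C5 stands at 69% of its change in bond order, and C8-O3 stands at 33% of its change in bond order. Along the path C4-C5 changes before C8-O3. The two forming bonds have made 51% of their change in bond order on average at the transition state. As to the position of the saddle point on the path, the blind forecast that the transition state would be central holds: the transition state is central.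

The charges can be followed atom by atom along the forming bonds. Atom C4 carries -0.02 e on C4 at the reactant end of the path and 0.03 e on C4 at the transition state. Atom C5 carries 0.26 e on C5 at the reactant end of the path and 0.13 e on C5 at the transition state. Atom C8 carries 0.36 e on C8 at the reactant end of the path and 0.49 e on C8 at the transition state. Atom O3 carries -0.39 e on O3 at the reactant end of the path and -0.56 e on O3 at the transition state.

Next come the orbitals of the two separate partners. Partner A has the HOMO of partner A at -5.5 eV at B3LYP-D3(BJ)/def2-SVP and the LUMO of partner A at 0.7 eV at B3LYP-D3(BJ)/def2-SVP. In partner B the calculation places the HOMO of partner B at -7.6 eV at B3LYP-D3(BJ)/def2-SVP and the LUMO of partner B at -2.5 eV at B3LYP-D3(BJ)/def2-SVP. The gap from the HOMO of partner B to the LUMO of partner A at B3LYP-D3(BJ)/def2-SVP, 8.3 eV, is larger than the gap from the HOMO of partner A to the LUMO of partner B at B3LYP-D3(BJ)/def2-SVP, 3.0 eV.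

That leaves the energies, and one convention covers them. Unless the sentence names something else, read every energy as electronic energy at ωB97M-V/def2-TZVP on geometries from B3LYP-D3(BJ)/def2-SVP in the gas phase and every barrier as measured from the separated molecules. Across the whole step the calculation gives a reaction energy of -4.9 kcal/mol in electronic energy between the separate, relaxed molecules of the two sides at ωB97M-V/def2-TZVP//B3LYP-D3(BJ)/def2-SVP in the gas phase. The cost of reaching the saddle point can be split into its parts: the 28.7 kcal/mol of electronic energy to distort partner A, the 20.8 kcal/mol of electronic energy to distort partner B and the electronic interaction energy of -37.5 kcal/mol between them add up to the barrier of 12.0 kcal/mol in electronic energy above the separated molecules at B3LYP-D3(BJ)/def2-SVP in the gas phase. The electronic distortion energy of partner B at B3LYP-D3(BJ)/def2-SVP in the gas phase, 20.8 kcal/mol, is smaller than that of partner A, 28.7 kcal/mol. For the climb itself, the calculation arrives at a barrier that comes to 13.2 kcal/mol in electronic energy above the separated molecules at ωB97M-V/def2-TZVP//B3LYP-D3(BJ)/def2-SVP in the gas phase. The blind forecast of 22.0 kcal/mol for the barrier in electronic energy above the separated molecules at ωB97M-V/def2-TZVP//B3LYP-D3(BJ)/def2-SVP in the gas phase proved 8.8 kcal/mol too high.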